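Student: In `C[N+:6](C)([O-:5])[C:2]1(C2OCCO2)CC[CH2:7]1>>C[N:6](C)[OH:5].C1COC([C:2]2=[CH:7]CC2)O1`, which bonds have to be made and broken, and what barrier does the step have?

Tutor: H7-O5 has to form, and H7-C7 and C2-N6 have to break. The step drawn here, read from left to right, is a Cope elimination. Start with the reactant, `C[N+:6](C)([O-:5])[C:2]1(C2OCCO2)CC[CH2:7]1`, an amine oxide. Its nitrogen, N6, carries a formal positive charge and two methyl groups, and it is bonded to C2 and to O5, which carries a formal negative charge. C2 is a carbon of a four-membered carbocycle, and it also bears a dioxolanyl group, a five-membered ring with two oxygens, joined through the carbon between those oxygens. C7 is the ring neighbour of C2, a methylene carbon, and H7 is one of its two hydrogens. One molecule gives two. The first is `C[N:6](C)[OH:5]`, dimethylhydroxylamine, in which O5 bears the former H7, and neither N6 nor O5 carries a formal charge. The second is `[CH:7]1=[C:2](C2OCCO2)CC1`, a cyclobutene. C7-C2 rises to a double bond, and C7 now bears one hydrogen.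

One level throughout, B3LYP-D3(BJ)/def2-SVP, gas phase, geometries and harmonic frequencies included; in this class one molecule passes through the saddle point; each barrier is taken from the reactant at its lowest located minimum. Zero-point energy is what a molecule's vibrations keep at absolute zero; a barrier takes in its change from starting point to saddle point. This step shows 21.7 kcal/mol as electronic barrier and 17.3 kcal/mol with zero-point energy, hence a correction of -4.4 kcal/mol. A median correction of -4.3 kcal/mol comes from 86 counted steps of the class; the range -4.8 kcal/mol to -3.6 kcal/mol covers four of five; the step told here lies inside that range. On a further step of the class take 4.3 kcal/mol off the electronic barrier and keep a margin of 0.7 kcal/mol: that held in at least four of five counted steps. For this step the median correction gives 17.4 kcal/mol, the computed barrier 17.3 kcal/mol: a gap of 0.1 kcal/mol, inside the margin. This step's electronic barrier is better taken from ωB97M-V/def2-TZVP, which on the same geometries gives 30.9 kcal/mol.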